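Let us begin with what the forecaster could see, and what stayed hidden. On the board stood the two drawn reactants, the two products, the list of bonds that change, and the method to be used. Hidden was every number of the calculation. We write the whole step once, with labels on the reacting atoms: `O[O-:8].c1ccc(C[CH2:3][Br:5])cc1>>O[O:8][CH2:3]Cc1ccccc1.[Br-:5]`. To fix the names we will use, partner A is `[O-:8]O`, which bears O8, and partner B is `[Br:5][CH2:3]Cc1ccccc1`, which bears C3 and Br5. Reading the drawing, O8 bears the formal negative charge and is joined to a second oxygen that carries a hydrogen. C3 is a methylene carbon, bonded to Br5 on one side and to the benzylic methylene on the other, so the phenyl ring stands one carbon away from the reacting centre. O8-C3 forms and C3-Br5 breaks, and bromide leaves with the charge.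

Now the forecaster's reasoning, kept short. The forecaster pictured a substitution at a primary saturated carbon, with O8 expected to come in opposite Br5. It reasoned that the neighbouring oxygen with its lone pairs should make the attacking anion more reactive toward carbon. The forecaster thought the phenyl ring would give the reacting centre no direct conjugative help. The forecaster judged bromide a good leaving group, so that its bond to carbon should stretch readily. Against that, the forecaster argued that a polar medium would stabilise the small anion and that this should push the barrier up. It reasoned also that counting from separated molecules would leave no complex to pull the starting point down. For the geometry, the forecaster expected a strong anion and a good leaving group at an open carbon to share the change evenly. The forecaster concluded that the transition state would be central.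

We turn to the optimised saddle point, and geometry comes before anything else. On the forming side the structure has O8-C3 at 2.37 Å at the transition state, and for scale the finished bond stands with O8-C3 at 1.43 Å at the product end of the path. The blind forecast of 2.05 Å for O8-C3 at the transition state is 0.32 Å shorter than the calculated value. On the leaving side we start from C3-Br5 at 2.00 Å at the reactant end of the path, and the saddle point shows C3-Br5 at 2.34 Å at the transition state. For the bromine side, the forecast of 2.45 Å for C3-Br5 is 0.11 Å longer than the calculated value and counts as a hit. The line of attack is also worth a look: the calculation finds an angle O8-C3-Br5 of 160° at the transition state.

Lengths alone do not tell us how the electrons are shared, and for that we need a convention: bond orders are Wiberg bond orders in the IAO basis and charges are IAO charges, at B3LYP-D3(BJ)/ma-def2-SVP (with p functions on hydrogen). With it we read an O8-C3 bond order of 0.22 at the transition state and a C3-Br5 bond order of 0.58. Expressed as progress, O8-C3 has made 23% of its change in bond order, and C3-Br5 has made 38% of its change in bond order. Over both bonds, the two forming and breaking bonds have made 31% of their change in bond order on average. Where does that place the saddle point along the path? The blind forecast that the transition state would be central does not hold: this is an early transition state.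

The charges tell of the same moment. O8 goes from a charge of -0.83 e on O8 at the reactant end of the path to a charge of -0.67 e on O8 at the transition state. Br5 goes from a charge of -0.16 e on Br5 at the reactant end of the path to a charge of -0.53 e on Br5 at the transition state. Between the two molecules, partner A has given up 0.23 e of charge at the transition state.

What remains is the energy, and we state our convention before we write anything down: the level is M06-2X/def2-TZVP//B3LYP-D3(BJ)/ma-def2-SVP (with p functions on hydrogen) in a conductor-like polarizable continuum model of acetonitrile and the energies are given in electronic energy, unless something else is named; a barrier is counted from the separated molecules; the geometries were optimised in that medium too. We can first split the climb into its parts. Bending the two molecules into their saddle-point shapes has a price, and the electronic distortion energy of partner A at B3LYP-D3(BJ)/ma-def2-SVP (with p functions on hydrogen) in a conductor-like polarizable continuum model of acetonitrile, 0.3 kcal/mol, is smaller than that of partner B, 10.6 kcal/mol. Against that price stands an electronic interaction energy of -7.3 kcal/mol between the two distorted partners at the transition state at B3LYP-D3(BJ)/ma-def2-SVP (with p functions on hydrogen) in a conductor-like polarizable continuum model of acetonitrile. At the level of the geometries this comes out as a 3.5 kcal/mol barrier in electronic energy above the separated molecules at B3LYP-D3(BJ)/ma-def2-SVP (with p functions on hydrogen) in a conductor-like polarizable continuum model of acetonitrile. The far side of the path lies at a reaction energy of -50.7 kcal/mol in electronic energy between the separate, relaxed molecules of the two sides at M06-2X/def2-TZVP//B3LYP-D3(BJ)/ma-def2-SVP (with p functions on hydrogen) in a conductor-like polarizable continuum model of acetonitrile. And the height of the saddle point itself is a 4.1 kcal/mol barrier in electronic energy above the separated molecules at M06-2X/def2-TZVP//B3LYP-D3(BJ)/ma-def2-SVP (with p functions on hydrogen) in a conductor-like polarizable continuum model of acetonitrile. On that height, the blind forecast of 18.0 kcal/mol for the barrier in electronic energy above the separated molecules at M06-2X/def2-TZVP//B3LYP-D3(BJ)/ma-def2-SVP (with p functions on hydrogen) in a conductor-like polarizable continuum model of acetonitrile lies 13.9 kcal/mol over the calculated value.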